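`CO[B:4](OC)[CH2:5]/[CH:1]=[CH:7]\C.FC(F)[CH:3]=[O:8]`

Reacting atoms as drawn, for my own later use: B4 carries two methoxy groups and the methylene C5, C7 carries a methyl group and a hydrogen, and the aldehyde carbon C3 carries a hydrogen and a difluoromethyl group. The whole step: `CO[B:4](OC)[CH2:5]/[CH:1]=[CH:7]\C.FC(F)[CH:3]=[O:8]>>CO[B:4](OC)[O:8][C@H:3](C(F)F)[C@@H:7](C)[CH:1]=[CH2:5]`.

The step drawn here, read from left to right, is an allylboration of an aldehyde.

The left side holds two molecules. One is a boronic ester with a four-carbon chain on boron: C5 is bonded to B4 and to C1, and C1 and C7 share a double bond, drawn with C5 and the methyl group on the same side of it. The other is difluoroacetaldehyde, with C3 double-bonded to O8. The right side holds one molecule, a borate ester with a terminal alkene in its carbon chain.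

C7-C3 forms. B4-O8 forms. C5-B4 breaks. C1-C5 rises to a double bond, C7-C1 drops to a single bond, and O8-C3 drops to a single bond. In the product, C3 bears O8, a hydrogen, the difluoromethyl group and C7. Its neighbour C7 bears the methyl group, a hydrogen, C3 and C1. Both are drawn as stereocentres, each with a defined configuration.

A reaction energy is the difference between the separate, relaxed molecules of the two sides; the comparison is of electronic energies in the gas phase; the geometries come from B3LYP-D3(BJ)/def2-SVP and stay the same at both levels.

The reaction energy of this step is -53.4 kcal/mol at B3LYP-D3(BJ)/def2-SVP, -51.2 kcal/mol at ωB97M-V/def2-TZVP, a shift of +2.2 kcal/mol.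

Within the class, over 98 counted steps, the median shift is +2.0 kcal/mol, with eight of ten between +0.6 kcal/mol and +2.9 kcal/mol; among those counted, this step lies inside that span.

On a further step of the class, add 2.0 kcal/mol to its reaction energy at B3LYP-D3(BJ)/def2-SVP to estimate the one at ωB97M-V/def2-TZVP, usually to within 1.4 kcal/mol (how far that span reaches from its median); the margin is on the shift between the two levels alone, not on how accurate either level is.

Worked on this step, -53.4 kcal/mol plus 2.0 kcal/mol makes -51.4 kcal/mol; at ωB97M-V/def2-TZVP the calculation gives -51.2 kcal/mol; the two values lie 0.2 kcal/mol apart, inside the margin.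

How often such an estimate holds was counted on some computed cases of the class; for further cases it may hold less often.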